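`[N-:4]=[N+:6]=[O:8].C/[CH:2]=[CH:9]\CC#N>>C[C@H:2]1[O:8][N:6]=[N:4][C@H:9]1CC#N`

`[N-:4]=[N+:6]=[O:8].CCC/[CH:9]=[CH:2]\C>>CCC[C@H:9]1[N:4]=[N:6][O:8][C@H:2]1C`

The pair shown is made of two reactions of a single class: each time, from left to right as drawn, a 1,3-dipolar cycloaddition of nitrous oxide to an alkene.

The cyanomethyl member and the propyl member share one left-hand molecule, nitrous oxide with its chain of N4, N6 and O8, and both alkenes carry a methyl group on C2, which is double-bonded to C9. Each left-hand side holds these two separate molecules; each right-hand side holds one neutral molecule, a five-membered ring of C2, C9, N4, N6 and O8. The right-hand side has two bonds that the left-hand side lacks: O8-C2 forms and N4-C9 forms. No bond breaks as drawn: O8-N6 drops to a single bond, C2-C9 drops to a single bond, and the formal charges on N4 and N6 are gone. The changed group stands on C9: a cyanomethyl group in the cyanomethyl member, a propyl group in the propyl member. On the left it sits on an alkene carbon, on the right on the ring carbon bonded to N4, so on both sides it sits on an atom whose bonds change.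

The reaction energies compared are electronic ones, from the single level B3LYP-D3(BJ)/def2-SVP; right-hand side less left-hand side, taken between the separate, relaxed molecules of the two sides: that is either member's reaction energy; lower means more negative or less positive, and a lower member is named only where the two differ by more than 1.0 kcal/mol; in the solvent model no structure is relaxed again: reactants and products stand as optimised in the gas phase.

The cyanomethyl member's reaction energy in the gas phase amounts to -8.6 kcal/mol, the propyl member's to -9.3 kcal/mol; neither is named as the lower, since 0.7 kcal/mol is too close to call.

In a conductor-like polarizable continuum model of acetonitrile the cyanomethyl member shows a reaction energy of -10.4 kcal/mol, the propyl member one of -12.3 kcal/mol; the propyl member's reaction energy is the lower of the two, by 1.9 kcal/mol.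

The propyl member's reaction energy less the cyanomethyl member's equals the energy of an exchange on paper, in which the propyl member's reaction runs forwards and the cyanomethyl member's backwards.

Between the gas phase and the conductor-like model of acetonitrile the shifts in reaction energy are -1.8 kcal/mol for the cyanomethyl member, -3.0 kcal/mol for the propyl member; with its sign, the difference is -0.7 kcal/mol before and -1.9 kcal/mol after the change, 1.2 kcal/mol apart.

The count for this class covers 242 pairs built from 211 reactions: the median sizes are 1.8 kcal/mol for the shift of a reaction energy and 0.6 kcal/mol for the change of a difference; in eight pairs out of ten the change stays at 1.3 kcal/mol or less; a lower member can be named in the gas phase in 177 pairs: in the conductor-like model of acetonitrile the same member is lower in 161, the other in 1, and the call is too close in 15; this pair was itself counted for the class.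

If a pair is a new one of this class, the difference in the gas phase is kept as the estimate in the conductor-like model of acetonitrile, with 1.3 kcal/mol either way covering eight cases out of ten; the ranking is kept in 161 of 177 ranked pairs; for a single reaction energy the median shift is 1.8 kcal/mol: at least twice a difference's 0.6 kcal/mol; the counts compare one setting with the other and give no verdict on the continuum model.

The rule, applied to this pair, misses by 1.2 kcal/mol, within the 1.3 kcal/mol allowed; no ranking can be given in the gas phase; in the conductor-like model of acetonitrile the propyl member is the lower.

How often such an estimate holds was counted on some computed cases of the class; for further cases it may hold less often.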